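Here is today's case: `C[O:5][CH2:7][C:9](N)(O)[OH:1]>>C[O:5][C:9](N)(O)[CH2:7][OH:1]`. C9-O5 forms and C7-O1 forms, while C9-O1 breaks and C7-O5 breaks. A class here gathers steps in which the same bonds change; in this step two carbon-oxygen bonds form and two carbon-oxygen bonds break; its fellow members are steps that start from one molecule, from two public data sets, recomputed here. Of a structure only the changing bonds, and which of them have an atom in common, decide on membership; 9 non-hydrogen atoms is the largest member's size.

What do you have at the start? You have one neutral molecule built on a chain of two carbons, C7 and C9, with no ring in it. What sits on C7? It is a methylene carbon, so it carries two hydrogens, and its remaining bond goes to O5. And O5? That oxygen links C7 to a methyl carbon, which makes it the oxygen of a methoxy group. Now look at C9, which has no hydrogen at all. It carries an amino group and two hydroxyl groups, and the oxygen of one of those hydroxyl groups is O1, which bears a single hydrogen.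

What is new in the product? C9 now bears the methoxy group through O5, beside its amino group and its one remaining hydroxyl group. C7 now bears a hydroxyl group through O1, and that is its only oxygen. Where do the four reacting atoms meet? At the saddle point C7, C9, O1 and O5 form a ring of four atoms.

Geometries from B3LYP-D3(BJ)/def2-SVP; on them electronic energies in the gas phase, barriers from the minimum at the reactant end of the path. 87.2 kcal/mol at M06-2X/def2-TZVP, 82.7 kcal/mol at ωB97M-V/def2-TZVP: this step's barrier moves by -4.5 kcal/mol between the two. For that change the class's median is -5.4 kcal/mol over 127 steps computed alike; eight of ten lie between -6.3 kcal/mol and -3.8 kcal/mol; this step lies inside that span. The barrier at ωB97M-V/def2-TZVP of a next step computed alike is estimated by its barrier at M06-2X/def2-TZVP with the class's median added, give or take 1.6 kcal/mol: eight of ten or more of the counted steps lay inside. With nothing added this step's barriers at M06-2X/def2-TZVP and at ωB97M-V/def2-TZVP lie 4.5 kcal/mol apart; once the median is added the distance is 0.9 kcal/mol (the sum: 81.8 kcal/mol): within the allowance. The 127 steps counted include this step.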